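`Cl[C:10]([CH:1]=[C:4]=[O:7])=[O:9].Cl[C:8]#[CH:3]`

The bonds to be made are O9-C3 and C4-C8, and the bonds whose order has to change are C10-C1, O9-C10, C1-C4 and C3-C8, all in the reaction as drawn: `Cl[C:10]([CH:1]=[C:4]=[O:7])=[O:9].Cl[C:8]#[CH:3]>>Cl[c:10]1[cH:1][c:4](=[O:7])[c:8](Cl)[cH:3][o:9]1`. As drawn, from left to right, this step is a [4+2] cycloaddition of an alpha-oxoketene with an alkyne to a 4H-pyran-4-one.

In the alpha-oxoketene `[O:7]=[C:4]=[CH:1][C:10](=[O:9])Cl` the reacting atoms run in a line from O9 through C10 and C1 to C4. C10 carries a chlorine and is doubly bonded to O9. C1 bears one hydrogen and is doubly bonded to C4. C4 is the ketene carbon, with O7 doubly bonded to it as well. The alkyne `[CH:3]#[C:8]Cl` brings two reacting atoms, joined by a triple bond: C3, which bears a hydrogen, and C8, which bears a chlorine.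

The two ends of the line meet the two ends of the alkyne. O9 forms a new bond to C3, the hydrogen-bearing carbon, and C4 forms a new bond to C8, the chlorine-bearing carbon. Nothing in either molecule breaks outright; the remaining changes are changes of order. Written with localised bonds, the product shows that O9-C10 drops to a single bond, C1-C4 drops to a single bond, C10-C1 rises to a double bond, and the triple bond C3-C8 becomes a double bond. O7 stays on C4 as a carbonyl oxygen.

The product `[O:7]=[c:4]1[cH:1][c:10](Cl)[o:9][cH:3][c:8]1Cl` is a six-membered ring of five carbons and one oxygen. Going round it from the ring oxygen O9, one meets C10 with its chlorine, C1 with its hydrogen, C4 with O7, C8 with its chlorine, and C3 with its hydrogen, which closes back on O9. The surroundings of the new bonds can be read off the same drawing. O9-C3 has the chlorine-bearing C10 next to O9 and the chlorine-bearing C8 next to C3. C4-C8 has the hydrogen-bearing C1 next to C4 and the hydrogen-bearing C3 next to C8, and C8 itself carries a chlorine.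

At B3LYP-D3(BJ)/def2-SVP in the gas phase: electronic energies, counted from the complex of the two partners; a bond's progress is the share made of its change in Wiberg bond order between the path's two ends. 24.3 kcal/mol up to the saddle point, -50.2 kcal/mol from end to end of the path. The saddle point has O9-C3 at 2.16 Å (bond order 0.20) and C4-C8 at 2.18 Å (bond order 0.28). There the two forming bonds have come 23% of their way on the mean; in its class, 244 steps computed alike, the median is 24% and eight of ten lie between 15% and 27%: this step lies inside that span. Halved at the median of their reaction energies, -58.4 kcal/mol, these steps show a median of 23% at the saddle points of the more downhill half and of 25% in the other half: in this class the bonds have come less far at the saddle points of the more downhill steps; this step is of the less downhill half. The 154 classes computed alike, cut in three by their median reaction energies: in the most downhill third (-108.0 kcal/mol to -35.0 kcal/mol) the classes' saddle points lie at a median of 26%, in the middle third at 39%, in the third at the uphill end (-10.0 kcal/mol to +38.3 kcal/mol) at 51%; this step's class, at -58.4 kcal/mol, is of the first third; for related steps textbooks know this direction, the more downhill the earlier the saddle point, as the Hammond postulate. Over the steps of this step's class the bond in O9-C3's place is the further along at the saddle point in 0 of every 100, the one in C4-C8's place in 67; in 33 the two are level or no call can be made; for this step no call can be made. On a next step of this step's class allow for 9 points to either side of the class's median: eight of ten or more of its steps lie within that; less far the more downhill that next step is.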